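Which bonds change in the step `C[S@:2](=O)[O:8][CH2:6][C:1]#[C:9]C1CCCC1>>C[S:2](=O)(=[O:8])[C:9](C1CCCC1)=[C:1]=[CH2:6]`, and what barrier does the calculation give for it?

In the reactant `C[S@:2](=O)[O:8][CH2:6][C:1]#[C:9]C1CCCC1`, S2 bears a methyl group, a doubly bonded oxygen and O8, and it is drawn as a stereocentre. O8 links S2 to the methylene carbon C6, C6 stands on the alkyne carbon C1, and the other alkyne carbon, C9, carries the cyclopentyl ring. The step drawn here, read from left to right, is a [2,3] rearrangement of a propargyl sulfinate to an allenyl sulfone. Three atoms, O8, C6 and C1, separate S2 from C9 in the reactant, and these two ends join as C9-S2 forms. At the saddle point the reacting atoms S2, O8, C6, C1 and C9 form a ring of five atoms. C6-O8 breaks, and O8 stays on sulfur alone. O8-S2 rises to a double bond, C1-C6 rises to a double bond, and C9-C1 drops from a triple to a double bond. The product `C[S:2](=O)(=[O:8])[C:9](C1CCCC1)=[C:1]=[CH2:6]` is an allene with C1 at its centre and C6 as its terminal methylene end. C9 now bears the sulfonyl group, and S2 has two doubly bonded oxygens and carries no stereo mark.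

Gas phase, electronic energies, barriers from the reactant at its lowest located minimum; the geometries come from B3LYP-D3(BJ)/def2-SVP. Between B3LYP-D3(BJ)/def2-SVP and B3LYP-D3(BJ)/def2-TZVP this step's barrier moves by -6.8 kcal/mol: from 33.6 kcal/mol to 26.8 kcal/mol. In its class 85 steps are computed alike, median move -6.2 kcal/mol; the middle eight tenths reach from -7.2 kcal/mol to -5.6 kcal/mol: this step lies inside that span. The barrier at B3LYP-D3(BJ)/def2-TZVP of a next step computed alike is estimated by its barrier at B3LYP-D3(BJ)/def2-SVP with the class's median added, give or take 1.0 kcal/mol: in eight of ten cases or more a counted step stayed within the allowance. With nothing added this step's barriers at B3LYP-D3(BJ)/def2-SVP and at B3LYP-D3(BJ)/def2-TZVP lie 6.8 kcal/mol apart; after the median is added the sum, 27.4 kcal/mol, stands 0.6 kcal/mol away, within the allowance. This step is itself among the 85 steps counted.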